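The bonds that have to be made and broken stand under their atom labels in the reaction as drawn: `Fc1c(F)c(F)c([N:4]=[N+:3]=[N-:6])c(F)c1F.C[C:5]([N+](=O)[O-])=[CH2:8]>>C[C@@:5]1([N+](=O)[O-])[N:6]=[N:3][N:4](c2c(F)c(F)c(F)c(F)c2F)[CH2:8]1`. As drawn, from left to right, this step is a 1,3-dipolar cycloaddition of an azide to an alkene. N4-C8 and N6-C5 are the two new bonds on the product side. No pair of bonded atoms comes apart in the drawing. C8-C5 drops to a single bond. N4-N3 drops to a single bond.

The molecule on the left is pentafluorophenyl azide, a chain of three nitrogen atoms, N4, N3 and N6, attached through N4 to a benzene ring whose other five carbons each bear a fluorine. The chain is drawn with a formal positive charge on N3 and a formal negative charge on N6. Its partner is a nitroalkene: C5 bears a nitro group and a methyl group and is joined by a double bond to C8, a methylene end.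

The molecule on the right is a triazoline, with a ring of five atoms running C5, N6, N3, N4, C8. N3 and N6 share the double bond of this ring, and neither bears a formal charge there. N4 has three neighbours: N3, C8 and the fluorinated benzene ring. In the drawn regiochemistry, the aryl-bearing N4 is joined to the methylene carbon C8, and the terminal N6 to C5, the carbon with the nitro group. C5 now bears four different groups: the nitro group, the methyl group, N6 and C8. The product is drawn with one configuration at this centre.

All energies are electronic energies in the gas phase; the two levels differ in how the energy is computed, not in the structures: the geometries are those of B3LYP-D3(BJ)/def2-SVP; reaction energies are differences between the separate, relaxed molecules of the two sides. At B3LYP-D3(BJ)/def2-SVP this step's reaction energy is -25.2 kcal/mol; at B3LYP-D3(BJ)/def2-TZVP it is -18.5 kcal/mol, a shift of +6.7 kcal/mol. Among the 636 steps counted for this class, the median shift is +6.8 kcal/mol and eight of ten fall between +6.1 kcal/mol and +8.1 kcal/mol; this step is among those counted and lies inside that span. Given a further step of the class, its reaction energy at B3LYP-D3(BJ)/def2-SVP plus 6.8 kcal/mol stands for the one at B3LYP-D3(BJ)/def2-TZVP, give or take 1.3 kcal/mol, that span's farthest reach from its median; such a margin covers the move from one level to the other and says nothing of the error left at the second. Worked on this step, -25.2 kcal/mol plus 6.8 kcal/mol makes -18.4 kcal/mol; the calculation at B3LYP-D3(BJ)/def2-TZVP has -18.5 kcal/mol; the two values lie 0.1 kcal/mol apart, inside the margin. With the geometries unchanged, a better level, ωB97M-V/def2-TZVP, gives this step a reaction energy of -28.5 kcal/mol.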